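What barrier does the reaction below have, how long are its two changing bonds at the transition state, and how close does a forecast from the structures alone come?

The forecaster could see the structures and the bonds that change, and it could see no number of the calculation. The reaction as drawn is `n1c(-c2ccccn2)nc(c([c:3]1[O-:4])CCCCC)C.[CH3:9][Br:2]>>CCCCCc1[c:3](nc(nc1C)-c1ccccn1)[O:4][CH3:9].[Br-:2]`. In kind, the step is a displacement of halide from an alkyl halide by an aryloxide. The substrate has a six-membered ring with two ring nitrogens, and a pyridyl group stands on the ring carbon between them. O4 bears the negative charge and sits on C3, whose ring neighbours are a nitrogen and the carbon with the pentyl group. C9 is the methyl carbon of the bromomethane. As drawn, O4-C9 forms and C9-Br2 breaks.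

The forecaster reasoned that the methyl carbon and the bromide leaving group should keep the barrier down. It reasoned that the negative charge of O4 would spread over the ring nitrogens and through C3. The forecaster thought that this spread would make O4 a weak, soft base, weaker than a phenoxide. It argued that the pyridyl ring should add a little further stabilisation. The forecaster assumed that the pentyl and methyl groups would donate only slightly. It reasoned that the charge would have to gather on O4 again in the forming bond, and that this would add cost. The forecaster expected a moderately exothermic step and a barrier above that of simple alkoxides. It reasoned that such a step should leave the forming O4-C9 bond long at the saddle point, with C9-Br2 stretched.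

Now to the calculated values. Behind energies and geometries stands the neural network potential OrbMol v2. Throughout, gas-phase electronic energy is meant, counted from the complex of both partners, except where stated.

How high is the step? It carries a 12.2 kcal/mol barrier. The blind forecast of 12.0 kcal/mol for the barrier lay 0.2 kcal/mol too low. The path started from one initial conformer.

The saddle point comes next. GFN2-xTB provided charges and Wiberg bond orders. The transition state shows an angle O4-C9-Br2 of 178° in the transition structure. Its bonds carry an O4-C9 bond order of 0.33 in the transition state, a C9-Br2 bond order of 0.56 and a C3-O4 bond order of 1.39. The substrate has given up charge at the saddle point, and the bromomethane has taken up charge at the saddle point.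

Now the bond that breaks. The computed geometries show C9-Br2 of length 1.97 Å at the reactant end and a C9-Br2 distance of 2.38 Å in the transition structure. The guess of 2.30 Å for C9-Br2 lay 0.08 Å too short.

Then the bond that forms. The optimised structures show O4-C9 at 1.45 Å at the end of the path and an O4-C9 distance of 2.02 Å in the transition structure. The guess of 1.97 Å for O4-C9 turned out 0.05 Å too short. The potential mimics ωB97M-V/def2-TZVPD.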